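The forecaster thought of a concerted four-center addition on seeing the reaction `C[C:9](N)=[C:7]=N.C[N:6](C)[CH3:4]>>[H]/N=[C:7](\[C:9](C)(N)[N:6](C)C)[CH3:4]`. In the terms used here, partner A is `C[N:6](C)[CH3:4]`, which bears C4 and N6, and partner B is `C[C:9](N)=[C:7]=N`, which bears C7 and C9. C4 is a methyl carbon on N6, one of three such groups on that nitrogen. C9 carries a methyl group and an amino group, and a double bond joins it to C7. C7 holds a second double bond, to the terminal nitrogen with its hydrogen. In the drawn product C7 carries the methyl group C4 and keeps its double bond to nitrogen, while C9 carries a methyl, an amino and a dimethylamino group. Thus C4-C7 and N6-C9 form, C4-N6 breaks, and C9-C7 drops to a single bond. The reacting atoms C4, N6, C9 and C7 form a ring of four atoms at the transition state.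

The forecaster reasoned that a methyl group would transfer poorly in a four-membered ring because donor and acceptor would want to stand roughly collinear on opposite sides of the carbon. The amino group on C9 was thought to push electron density onto that carbon, which would make C9 a poor target for the amine nitrogen. The forecaster argued that C7 would be the natural site for a nucleophile, yet that carbon would have to accept the methyl. The forecaster reasoned that a concerted path would offer no charge relief from a zwitterion. The forecaster judged that the new carbon-carbon bond would give a real driving force but would do nothing for the saddle. The forecaster concluded that the barrier would lie in the range of strongly forbidden four-center additions. The forecaster pictured C4-C7 still long with the methyl roughly midway between N6 and C7. The forecaster judged that N6-C9 would be somewhat more advanced because that contact would organize the ring. The forecaster assumed that each changing bond would stand about midway, so that the transition state would be central.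

The calculation locates a saddle point with a single imaginary frequency of 513i cm-1. For what comes next, energies are given in electronic energy at ωB97M-V/def2-TZVP//B3LYP-D3(BJ)/def2-SVP in the gas phase, unless something else is named, and a barrier is counted from the complex of the two partners. The opening energy question is what it costs to bring both partners into their shapes at the saddle point, and what they regain from each other there. The first item is 43.6 kcal/mol of electronic energy to distort partner A into its transition-state shape at B3LYP-D3(BJ)/def2-SVP in the gas phase. The second item is 76.1 kcal/mol of electronic energy to distort partner B into its transition-state shape at B3LYP-D3(BJ)/def2-SVP in the gas phase. Against these stands an electronic interaction energy of -53.2 kcal/mol between the two distorted partners at the transition state at B3LYP-D3(BJ)/def2-SVP in the gas phase. The height of the step comes next. With the saddle point and the minima on both sides kept as optimised at B3LYP-D3(BJ)/def2-SVP, the barrier in electronic energy above the complex of the two partners in the gas phase comes to 72.7 kcal/mol at B3LYP-D3(BJ)/def2-SVP, 73.8 kcal/mol at M06-2X/def2-TZVP and 72.6 kcal/mol at ωB97M-V/def2-TZVP. The blind forecast of 52.0 kcal/mol for the barrier in electronic energy above the complex of the two partners at ωB97M-V/def2-TZVP//B3LYP-D3(BJ)/def2-SVP in the gas phase was 20.6 kcal/mol too low. Over the whole step the calculation reports a reaction energy in electronic energy between the minima at the two ends of the path at ωB97M-V/def2-TZVP//B3LYP-D3(BJ)/def2-SVP in the gas phase that comes to -33.4 kcal/mol.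

The geometry comes next, beginning with the new carbon-carbon contact. The optimised path has C4-C7 measuring 1.51 Å at the product end of the path, and then C4-C7 measuring 2.47 Å at the transition state. The forecast of 2.15 Å for C4-C7 was 0.32 Å too short. The nitrogen-carbon bond that forms appears with N6-C9 measuring 1.49 Å at the product end of the path, and then N6-C9 measuring 1.52 Å at the transition state. On this distance, the forecast of 1.95 Å for N6-C9 was 0.43 Å too long. The bond that breaks appears with C4-N6 measuring 1.45 Å at the reactant end of the path, and then C4-N6 measuring 1.94 Å at the transition state. Of the stretching of the three forming and breaking bonds in the imaginary mode, C4-N6 makes up 90%.

The remaining question is how the bonding is shared among the four ring atoms. The charges are IAO charges and the bond orders are of Wiberg's kind, in the IAO basis, at B3LYP-D3(BJ)/def2-SVP. The computed structure carries a bond order of 0.33 for C4-C7 at the transition state, a bond order of 0.87 for N6-C9 and a bond order of 0.51 for C4-N6. C4-C7 has covered 33% of the way to its product bond order, and N6-C9 has covered 93% of the way to its product bond order. Against the guess that each changing bond would stand about midway, N6-C9 is much further along. The three forming and breaking bonds have made 59% of their change in bond order on average. The path runs in two stages through a single transition state, with no minimum between them. Along the path C4-C7 lags behind N6-C9, and along the path N6-C9 changes before C4-N6. On position along the path, the blind forecast that the transition state would be central holds: this is a central transition state.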